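Here is the step on the board: `C[N:4]=[N+:7]=[N-:2].C[C:8]#[C:1]c1cccc(Cl)c1>>C[n:4]1[n:7][n:2][c:1](-c2cccc(Cl)c2)[c:8]1C`. N4 carries a methyl group and is joined through N7 to the end atom N2, with N7 drawn with a positive formal charge and N2 with a negative one. In the other molecule, C8 carries a methyl group, C1 carries a chlorophenyl ring, and a triple bond joins C8 and C1. As drawn, from left to right, this step is a 1,3-dipolar cycloaddition of an azide to an alkyne. Two bonds form, N4-C8 and N2-C1. At the saddle point the reacting atoms form a ring of five atoms.

We take that saddle point and the minima on both sides from an optimisation at B3LYP-D3(BJ)/def2-SVP, and every other level is a single point on those geometries. How high is the barrier at each level? How far apart do the numbers stand, and what does the dispersion term contribute? The level is B3LYP-D3(BJ)/def2-SVP in the gas phase, the energies are given in electronic energy and a barrier is counted from the separated molecules, unless something else is named. Our reference on the board is a barrier that comes to 16.2 kcal/mol in electronic energy above the separated molecules at B3LYP-D3(BJ)/def2-SVP in the gas phase.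

Now we go along a row of levels. The first single point keeps the basis set of the optimisation and leaves the dispersion term out. There the calculation has a barrier that comes to 22.8 kcal/mol in electronic energy above the separated molecules at B3LYP/def2-SVP//B3LYP-D3(BJ)/def2-SVP in the gas phase. Next we change the basis set and find a barrier that comes to 21.9 kcal/mol in electronic energy above the separated molecules at B3LYP/6-31G(d)//B3LYP-D3(BJ)/def2-SVP in the gas phase. On that basis set we put another functional and arrive at a barrier that comes to 20.0 kcal/mol in electronic energy above the separated molecules at M06-2X/6-31G(d)//B3LYP-D3(BJ)/def2-SVP in the gas phase. Two further levels each bring a functional and a basis set of their own. One of them carries a barrier that comes to 21.6 kcal/mol in electronic energy above the separated molecules at ωB97X-D/6-311+G(d,p)//B3LYP-D3(BJ)/def2-SVP in the gas phase. The other carries a barrier that comes to 19.6 kcal/mol in electronic energy above the separated molecules at PBE0-D3(BJ)/def2-TZVP//B3LYP-D3(BJ)/def2-SVP in the gas phase.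

Now the reaction energies, along the same row. We start from a reaction energy that comes to -73.7 kcal/mol in electronic energy between the separate, relaxed molecules of the two sides at B3LYP-D3(BJ)/def2-SVP in the gas phase. The level that leaves the dispersion term out has a reaction energy that comes to -66.2 kcal/mol in electronic energy between the separate, relaxed molecules of the two sides at B3LYP/def2-SVP//B3LYP-D3(BJ)/def2-SVP in the gas phase. The change of basis set brings a reaction energy that comes to -67.1 kcal/mol in electronic energy between the separate, relaxed molecules of the two sides at B3LYP/6-31G(d)//B3LYP-D3(BJ)/def2-SVP in the gas phase. The other functional on that basis set brings a reaction energy that comes to -79.2 kcal/mol in electronic energy between the separate, relaxed molecules of the two sides at M06-2X/6-31G(d)//B3LYP-D3(BJ)/def2-SVP in the gas phase. The two remaining levels have a reaction energy that comes to -75.6 kcal/mol in electronic energy between the separate, relaxed molecules of the two sides at ωB97X-D/6-311+G(d,p)//B3LYP-D3(BJ)/def2-SVP in the gas phase and a reaction energy that comes to -76.5 kcal/mol in electronic energy between the separate, relaxed molecules of the two sides at PBE0-D3(BJ)/def2-TZVP//B3LYP-D3(BJ)/def2-SVP in the gas phase.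

Back to the barrier. How far does each level stand from the geometry's own level? We begin with the dispersion term: at B3LYP-D3(BJ)/def2-SVP, in electronic energy, the D3(BJ) dispersion term lowers the barrier, counted from the separated molecules, by 6.6 kcal/mol. Then the change of basis set: going from B3LYP-D3(BJ)/def2-SVP to B3LYP/6-31G(d)//B3LYP-D3(BJ)/def2-SVP, in electronic energy in the gas phase, raises the barrier, counted from the separated molecules, by 5.7 kcal/mol (this shift includes the effect of dropping the dispersion correction). On that basis set, the change of functional comes next: going from B3LYP-D3(BJ)/def2-SVP to M06-2X/6-31G(d)//B3LYP-D3(BJ)/def2-SVP, in electronic energy in the gas phase, raises the barrier, counted from the separated molecules, by 3.8 kcal/mol. Of the remaining two levels, we take the same one as before: going from B3LYP-D3(BJ)/def2-SVP to ωB97X-D/6-311+G(d,p)//B3LYP-D3(BJ)/def2-SVP, in electronic energy in the gas phase, raises the barrier, counted from the separated molecules, by 5.4 kcal/mol. That leaves the end of our row: going from B3LYP-D3(BJ)/def2-SVP to PBE0-D3(BJ)/def2-TZVP//B3LYP-D3(BJ)/def2-SVP, in electronic energy in the gas phase, raises the barrier, counted from the separated molecules, by 3.4 kcal/mol.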